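How far apart do two kinds of calculation put the barrier of this step, and what do I allow for on a next one?

Begin with the groups as drawn in `CO[C:4]1=[C:6](OC)[C@H:3](c2ccco2)[C:5]1=O>>CO[C:4](/[C:6](OC)=[CH:3]/c1ccco1)=[C:5]=O`: a methoxy group sits on C4 and another on C6, C3 carries a hydrogen and a furan ring, and C5 is a carbonyl carbon. As drawn, from left to right, this step is an electrocyclic ring opening of a cyclobutenone to a vinylketene.

Look at the reactant, `CO[C:4]1=[C:6](OC)[C@H:3](c2ccco2)[C:5]1=O`, more closely. Four carbon atoms make up its ring, joined in the order C4, C6, C3, C5 and back to C4. C4 and C6 share the ring double bond, and each of them bears its methoxy group. C3 is the one saturated carbon of the ring and a stereocentre: its four neighbours are C6, C5, the hydrogen and the furan ring, which is attached through the carbon next to its oxygen. C5 stands between C3 and C4 and bears the carbonyl oxygen.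

Four bonds change. C5-C3 breaks, and that opens the ring. C5-C4 rises to a double bond. C4-C6 drops to a single bond. C6-C3 rises to a double bond.

What is new in the product, `CO[C:4](=[C:5]=O)/[C:6](=[CH:3]/c1ccco1)OC`, is the open chain with two new double bonds. C5 is now the central carbon of a ketene, doubly bonded to both C4 and its oxygen. C3 has become an alkene carbon bearing the hydrogen and the furan ring, and it is no longer a stereocentre. As drawn, the furan ring and C4 stand trans across C6-C3.

The geometries come from B3LYP-D3(BJ)/def2-SVP; the barriers, electronic energies in the gas phase, count from the minimum at the reactant end of the path. +1.3 kcal/mol: by so much this step's barrier moves from M06-2X/def2-TZVP, 25.1 kcal/mol, to ωB97M-V/def2-TZVP, 26.4 kcal/mol. In its class, 95 steps computed alike, the same change comes to +1.0 kcal/mol in the median and to between +0.6 kcal/mol and +1.5 kcal/mol in eight of ten: this step lies inside that span. A next step of this class computed alike: its barrier at M06-2X/def2-TZVP plus the class's median, give or take 0.5 kcal/mol, is what to expect at ωB97M-V/def2-TZVP: it held in eight of ten or more of these steps. On this step itself 25.1 kcal/mol with the median added gives 26.1 kcal/mol, 0.3 kcal/mol from the 26.4 kcal/mol at ωB97M-V/def2-TZVP: within that allowance; taken as it is, the barrier at M06-2X/def2-TZVP misses that at ωB97M-V/def2-TZVP by 1.3 kcal/mol; this step is one of the 95 steps counted.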